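`C[Si](C)(C)C[N:2]=[N+:6]=[N-:5].C1[CH:7]=[CH:8]1>>C[Si](C)(C)C[N:2]1[N:6]=[N:5][C@H:8]2C[C@@H:7]12`

`CC(C)(C)[N:2]=[N+:6]=[N-:5].C1[CH:7]=[CH:8]1>>CC(C)(C)[N:2]1[N:6]=[N:5][C@@H:8]2C[C@H:7]12`

Taken from left to right as drawn, each of the two reactions is a 1,3-dipolar cycloaddition of an azide to an alkene.

The single change between the two structures is the group on N2: a (trimethylsilyl)methyl group in the (trimethylsilyl)methyl member, a tert-butyl group in the tert-butyl member. On the left-hand side of each reaction stand two molecules: an organic azide with the chain N2, N6, N5, formally positive at N6 and negative at N5, and cyclopropene, whose three-membered ring holds the double bond C7-C8. On the right-hand side stands one molecule. In both members, N2-C7 forms and N5-C8 forms. These two new bonds close a five-membered ring of N2, N6, N5, C8 and C7, which shares the atoms C7 and C8 with the three-membered ring. No bond breaks. N2-N6 drops to a single bond, C7-C8 drops to a single bond, and the formal charges on N6 and N5 are gone. The changed group sits directly on N2, an atom whose bonds change: at the end of the azide chain on the left, on a ring nitrogen on the right. In the (trimethylsilyl)methyl member its methylene carbon is the atom bonded to N2, with the silicon atom one bond on; in the tert-butyl member its quaternary carbon is bonded to N2.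

The structures of reactants and products were optimised once, in the gas phase, and both media use them; the level B3LYP-D3(BJ)/def2-SVP and electronic energy are common to the four reaction energies; which member has the lower, that is the more negative, reaction energy is said only for differences above 1.0 kcal/mol; right-hand side less left-hand side, taken between the separate, relaxed molecules of the two sides: that is either member's reaction energy. Taken in the gas phase, the reaction energy is -56.0 kcal/mol in the (trimethylsilyl)methyl member's case and -52.2 kcal/mol in the tert-butyl member's: a difference of 3.8 kcal/mol, and the (trimethylsilyl)methyl member lies lower. The (trimethylsilyl)methyl member has a reaction energy of -56.4 kcal/mol in a conductor-like polarizable continuum model of toluene, the tert-butyl member one of -53.2 kcal/mol; the (trimethylsilyl)methyl member's reaction energy is the lower of the two, by 3.2 kcal/mol. The difference, the tert-butyl member's reaction energy less the (trimethylsilyl)methyl member's, is itself a reaction energy: that of a formal exchange, the tert-butyl member's reaction run forwards and the (trimethylsilyl)methyl member's run backwards. The shifts from the gas phase to the conductor-like model of toluene are -0.4 kcal/mol (the (trimethylsilyl)methyl member) and -1.0 kcal/mol (the tert-butyl member); the difference between the two changes by 0.6 kcal/mol, from +3.8 kcal/mol to +3.2 kcal/mol. The count for this class covers 837 pairs built from 758 reactions: this change of medium shifts a reaction energy by 0.5 kcal/mol and the difference within a pair by 0.3 kcal/mol, median sizes; in eight pairs out of ten the difference changes by at most 0.7 kcal/mol; 574 pairs can be ranked in the gas phase, and in the conductor-like model of toluene the ranking is unchanged in 541, reversed in none and lost, as too close, in 33; the pairs counted for the class include this pair. For one more pair from the class, carry the difference in the gas phase over unchanged; eight times out of ten the difference in the conductor-like model of toluene lies within 0.7 kcal/mol of that; of the 574 ranked pairs the ranking survives in 541; single reaction energies are shifted more, but less than twice as much: 0.5 kcal/mol against 0.3 kcal/mol in the median; what is measured is the change of medium, not the error of the continuum model. Held against that rule, this pair's difference changes by 0.6 kcal/mol, within the rule's 0.7 kcal/mol; the (trimethylsilyl)methyl member stays the lower member, in the gas phase and in the conductor-like model of toluene.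

How often such an estimate holds was counted on some computed cases of the class; for further cases it may hold less often.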